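The question: how does the species on the left of the reaction below turn into the species on the right, and how high is the barrier on the way?

The reaction as drawn is `CO[C:2](=[O:4])[CH-:3][N+:1]#[C:7]C(F)F>>CO[c:2]1[o:4][c:7](C(F)F)[n:1][cH:3]1`. Start with the groups. C7 carries the difluoromethyl group and stands in a triple bond to N1, which bears a formal positive charge. On the other side of N1 sits C3, which has one hydrogen and a formal negative charge. C3 is joined to C2, the carbon of the ester group. C2 carries the methoxy group and a double bond to O4, the carbonyl oxygen. So the open chain runs O4, C2, C3, N1, C7, and its two ends, O4 and C7, are the atoms that must join.

The step drawn here, read from left to right, is a ring closure of a C-acyl nitrile ylide to an oxazole.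

C7-O4 is the new bond. Comparing the two drawings, C2-O4 drops to a single bond, C3-C2 rises to a double bond and C7-N1 drops to a double bond. The product `CO[c:2]1[cH:3][n:1][c:7](C(F)F)[o:4]1` has no formal charges and holds a five-membered ring. It carries the methoxy group on C2 and the difluoromethyl group on C7, C3 keeps its hydrogen, and N1 sits between C3 and C7.

What stays open is how far apart C7 and O4 stand along the path, how high the barrier is and where the transition state lies.

For what comes next, the level is B3LYP-D3(BJ)/def2-SVP in the gas phase, the energies are given in electronic energy and a barrier is counted from the minimum at the reactant end of the path, unless something else is named. In the same way, the bond orders are of Wiberg's kind, in the IAO basis and the charges are IAO charges.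

How far apart do C7 and O4 stand at the start of the stretch in which the bonds change? The point at 1% of the stretch of the path in which the bonds change has an electronic energy at B3LYP-D3(BJ)/def2-SVP in the gas phase of 6.2 kcal/mol above the minimum at the reactant end of the path, with 2.56 Å for C7-O4 (bond order 0.09).

Where does the transition state lie? The transition state comes at 38% of the stretch of the path in which the bonds change.

How high is the barrier? The climb comes out as an 8.6 kcal/mol barrier in electronic energy above the minimum at the reactant end of the path at B3LYP-D3(BJ)/def2-SVP in the gas phase. Beside it stands a 7.7 kcal/mol barrier in electronic energy above the minimum at the reactant end of the path at ωB97M-V/def2-TZVP//B3LYP-D3(BJ)/def2-SVP in the gas phase.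

Is the transition state early or late? Early or late is judged here by the bond order: the forming bond has come 22% of its way at the transition state (early under 40%, late over 60%), which makes it early; the place on the way, in per cent of the stretch, is a second measure. The path has a single stage.

How far apart do C7 and O4 stand at the middle of the stretch? The point at 50% of the stretch of the path in which the bonds change has an electronic energy at B3LYP-D3(BJ)/def2-SVP in the gas phase of 8.0 kcal/mol above the minimum at the reactant end of the path, with 2.03 Å for C7-O4 (bond order 0.38).

At 50% of that stretch the path is not yet at its end: the energy there lies 29.3 kcal/mol above the minimum at the product end of the path. The calculation finds a reaction energy of -21.3 kcal/mol in electronic energy between the minima at the two ends of the path at B3LYP-D3(BJ)/def2-SVP in the gas phase.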